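Exam question: in the reaction `COC(OC)[N:4]1[CH2:8][CH2:3][C:2]1=O>>COC(OC)[N:4]=[C:2]=O.[CH2:8]=[CH2:3]`, which bonds change, what becomes of the ring, and how high is the barrier?

C3-C2 breaks and C8-N4 breaks, while C3-C8 rises to a double bond and N4-C2 rises to a double bond. These four are the only bonds that change between the drawn structures.

The reactant `COC(OC)[N:4]1[CH2:8][CH2:3][C:2]1=O` holds a four-membered ring of one nitrogen and three carbons. Going round it, N4 is bonded to C8, C8 to C3, C3 to C2, and C2 back to N4. C8 and C3 are methylene carbons, each carrying two hydrogens. C2 is the carbonyl carbon of the ring and carries the exocyclic oxygen. N4 also carries a dimethoxymethyl group, outside the ring.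

The two bonds that break lie on opposite sides of the ring and share no atom. So the ring splits into two fragments of two ring atoms each: the pair C8 and C3, and the pair N4 and C2. C8 and C3 leave as ethene, `C=C`, and each keeps its two hydrogens. N4 and C2 stay joined and leave as the isocyanate `COC([N:4]=[C:2]=O)OC`, with the dimethoxymethyl group still on N4 and the oxygen still on C2. In that product C2 has double bonds to N4 and to oxygen, and N4 has one further single bond, to the carbon of the dimethoxymethyl group. No hydrogen moves in this step, and neither product holds a ring.

The bookkeeping balances: two single bonds break, and two other single bonds of the ring become double bonds. That answers the question of the bonds, and the height of the barrier remains.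

Energies are electronic, at B3LYP-D3(BJ)/def2-SVP; the barrier is counted from the minimum at the reactant end of the path; each number in a solvent rests on single points at the gas-phase geometries and is set against the gas phase; 0.5 kcal/mol or less counts as about the same. The calculation finds a barrier of 57.5 kcal/mol in the gas phase for this splitting of the ring. For acetonitrile, the conductor-like model lowers the barrier by 0.3 kcal/mol; SMD raises it by 0.2 kcal/mol: both count as about the same as in the gas phase. For toluene, the conductor-like model lowers the barrier by 0.2 kcal/mol; SMD raises it by 0.7 kcal/mol: the first counts as about the same as in the gas phase. Acetonitrile and toluene leave the barrier about where the other does, 0.1 kcal/mol apart, both in the conductor-like model. The charges are IAO charges. The labelled atoms are N4, C8, C3 and C2, the ring atoms as drawn; C3-C2 and C8-N4 break at them, and C3-C8 and N4-C2 rise to double bonds. At the transition state the labelled atoms bear 0.26 e more charge, signs aside, than at the reactant end of the path. In every 100 steps computed alike whose labelled atoms bear over 0.10 e more charge, signs aside, at the transition state, acetonitrile in the conductor-like model lowers the barrier in 64, raises it in 16 and leaves it about the same in 20: this step belongs to the 20 with about the same barrier; in SMD acetonitrile leaves this step's barrier about the same.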